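A forecaster working blind could see the structures, the list of changing bonds, the level and the medium, and could see no computed number. The reaction as drawn is `COC(=O)[C:3]1=[C:10](C(C)=O)[O:4][C:7](=[O:9])[C:8]1=[O:2]>>COC(=O)[C:3]([C:10](C(C)=O)=[O:4])=[C:8]=[O:2].[C-:7]#[O+:9]`. As drawn, from left to right, this step is a loss of carbon monoxide from a furan-2,3-dione to an alpha-oxoketene. The ring of the reactant has five atoms: C3, C10, O4, C7 and C8. C7 lies between O4 and C8 and carries O9 as a carbonyl oxygen, and C8 carries O2 in the same way. The ester group stands on C3, the acetyl group stands on C10, and C3 and C10 share the double bond of the ring. O4-C7 breaks and C7-C8 breaks, so C7 leaves the ring with O9 as carbon monoxide, `[C-]#[O+]`. C7-O9 rises to a triple bond, and in the remaining chain O4-C10 rises to a double bond, C8-C3 rises to a double bond, and C3-C10 drops to a single bond. The product of these changes is `COC(=O)[C:3](=[C:8]=[O:2])[C:10](=[O:4])C(C)=O`, with C8 as the central ketene carbon between C3 and O2. The ester group and the acetyl group stay attached as drawn, and neither has a bond on the list of changes.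

From these structures the forecaster pictured one motion in which both ring bonds at C7 would stretch unevenly. It reasoned that the C3-C10 double bond should shift toward O4 during that motion. The forecaster thought that this shift would begin to build the conjugation of the product. It expected both ring bonds at C7 to be stretched at the transition state, with the carbon-oxygen bond the shorter of the two. The forecaster reasoned that the ketene geometry would be only partly formed at that point, and that the transition state should be central between reactant and product. For the energy, it argued that the ester group and the acetyl group should accept the developing conjugation and lower the barrier somewhat. The forecaster reasoned that the release of a free molecule would also favour the free-energy barrier. Those arguments would lead to one figure for the barrier and one length for each breaking bond.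

The calculation begins with the shape of the path. The path runs in one stage. The carbon-oxygen bond of the ring starts from O4-C7 at 1.41 Å at the reactant end of the path. The optimised saddle point has O4-C7 at 2.07 Å at the transition state, and the forecast of 1.75 Å for O4-C7 came out 0.32 Å too short. The carbon-carbon bond at C7 starts from C7-C8 at 1.56 Å at the reactant end of the path. In the same structure the calculation places C7-C8 at 2.05 Å at the transition state, and the forecast of 1.95 Å for C7-C8 came out 0.10 Å too short, which counts as a hit.

Lengths describe only the geometry of the change, and its electronic side comes next. For this part, by bond order is meant the Wiberg bond order in the IAO basis, by charge the IAO charge, at B3LYP-D3(BJ)/def2-SVP. The two breaking bonds show an O4-C7 bond order of 0.24 at the transition state and a C7-C8 bond order of 0.38. At the transition state, O4-C7 is further along than C7-C8. In the remaining chain the computed structure has an O4-C10 bond order of 1.63 at the transition state and a C3-C10 bond order of 1.16. On the ketene side stand a C8-C3 bond order of 1.35 and a C8-O2 bond order of 1.99, and the departing fragment has a C7-O9 bond order of 2.40. The carbon that leaves appears as C7 with a charge of 0.47 e at the reactant end of the path and then as C7 with a charge of 0.29 e at the transition state. The ring oxygen appears as O4 with a charge of -0.29 e at the reactant end of the path and then as O4 with a charge of -0.38 e at the transition state. The carbonyl carbon next to the departing atom appears as C8 with a charge of 0.30 e at the reactant end of the path and then as C8 with a charge of 0.44 e at the transition state. For the position of the saddle point on the path, the two breaking bonds supply the measure: O4-C7 stands at 74% of its change in bond order, and C7-C8 stands at 56% of its change in bond order. On average the two breaking bonds stand at 65% of their change in bond order. The blind forecast that the transition state would be central does not hold: the transition state is late.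

The energy of the step remains. For all energies, the level is ωB97M-V/def2-TZVP//B3LYP-D3(BJ)/def2-SVP in the gas phase and the energies are given in free energy (low modes after Grimme, 1 M), unless something else is named; a barrier is counted from the reactant at its lowest located minimum. Between the two sides of the reaction the calculation places a reaction energy of -7.8 kcal/mol in free energy (low modes after Grimme, 1 M) between the separate, relaxed molecules of the two sides at ωB97M-V/def2-TZVP//B3LYP-D3(BJ)/def2-SVP in the gas phase. For the climb to the transition state it has a barrier in free energy (low modes after Grimme, 1 M) above the reactant at its lowest located minimum at ωB97M-V/def2-TZVP//B3LYP-D3(BJ)/def2-SVP in the gas phase that comes to 19.3 kcal/mol. The blind forecast of 28.0 kcal/mol for the barrier in free energy (low modes after Grimme, 1 M) above the reactant at its lowest located minimum at ωB97M-V/def2-TZVP//B3LYP-D3(BJ)/def2-SVP in the gas phase came out 8.7 kcal/mol too high.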